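In `[N-:2]=[N+:3]=[O:4].c1cc(C[C:1]#[CH:8])co1>>c1cc(C[c:1]2[o:4][n:3][n:2][cH:8]2)co1`, the two alkyne carbons carry different groups: C1 bears a methylene group that links it to a furan ring, at a ring carbon not bonded to the ring oxygen, and C8 is the terminal carbon and bears one hydrogen. The step drawn here, read from left to right, is a 1,3-dipolar cycloaddition of nitrous oxide to an alkyne.

Nitrous oxide is an open chain of three atoms, with N3 in the middle carrying the formal positive charge, N2 at one end carrying the formal negative charge, and O4 at the other end carrying no formal charge. The product has no formal charges and consists of two five-membered rings linked through the methylene group: the furan ring and a new ring of two carbons, two nitrogens and one oxygen. Two bonds are new on the product side: O4-C1 joins the oxygen end of the chain to the carbon bearing the methylene group, and N2-C8 joins the nitrogen end to the carbon bearing the hydrogen. No bond breaks outright. O4-N3, double in nitrous oxide, drops to a single bond. C1-C8, triple in the alkyne, is a double bond in the product as drawn in its alternating form.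

The comparison is of electronic energies in the gas phase; reaction energies are differences between the separate, relaxed molecules of the two sides; both levels are run on one set of geometries, from B3LYP-D3(BJ)/def2-SVP. This step's reaction energy reads -44.6 kcal/mol at M06-2X/def2-TZVP and -47.8 kcal/mol at ωB97M-V/def2-TZVP, a shift of -3.2 kcal/mol. For this class (119 counted steps), the same change of level shifts the reaction energy by -3.3 kcal/mol in the median, by -3.9 kcal/mol to -3.0 kcal/mol in eight of ten; among those counted, this step lies inside that span. For a further step of this class, the reaction energy at ωB97M-V/def2-TZVP is estimated as the one at M06-2X/def2-TZVP less 3.3 kcal/mol; 0.6 kcal/mol is the margin, as far as that span reaches from the median; what the margin covers is the shift's spread among the counted steps, not the error of either level. Applied to this step, the rule turns -44.6 kcal/mol into -47.9 kcal/mol (less 3.3 kcal/mol), against -47.8 kcal/mol at ωB97M-V/def2-TZVP, a gap of 0.1 kcal/mol, inside the margin; if the 3.3 kcal/mol is left out, the gap comes to 3.2 kcal/mol.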